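`C1CC1[CH:2]=[O+:7][BH3-:9]`

Two bonds have to be dealt with on this board: H9-C2 has to form and B9-H9 has to break, in `C1CC1[CH:2]=[O+:7][BH3-:9]>>C1CC1[CH2:2][O:7][BH2:9]`. As drawn, from left to right, this step is a hydride shift from boron to carbon in the Lewis adduct of a borane and a carbonyl compound.

We take our time over this drawing, and we read the left side atom by atom. C2 bears one hydrogen of its own, a bond to the ring and a double bond to O7. O7 carries a formal positive charge and is bonded to B9. B9 carries a formal negative charge and three hydrogens, and H9 is one of those three. Taken as a whole, the left side is neutral, with the plus on O7 and the minus on B9.

Now the right side. C2 holds the former H9 as well as its own hydrogen, so the count on C2 goes from one hydrogen to two. The count on B9 goes from three hydrogens to two. C2-O7 drops to a single bond. O7 has the same two neighbours on both sides, C2 and B9, and on the right no atom carries a formal charge. The three-membered carbon ring is drawn alike on both sides. So H9 travels from B9 to C2, and O7 stands between those two atoms in the chain.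

Numbers come next, and a convention comes with them: what follows is electronic energy at B3LYP-D3(BJ)/def2-SVP in the gas phase wherever nothing else is named, with each barrier counted from the minimum at the reactant end of the path. For the bonds, by bond order is meant the Wiberg bond order in the IAO basis.

We look at H9, B9 and C2. At 1% of the stretch of the path in which the bonds change the electronic energy at B3LYP-D3(BJ)/def2-SVP in the gas phase is 15.5 kcal/mol above the minimum at the reactant end of the path, with H9-C2 at 2.16 Å (bond order 0.04), B9-H9 at 1.24 Å (0.91).

Where does the transition state lie? The transition state lies at 15% of the stretch of the path in which the bonds change.

How high is that saddle point? The calculation finds a barrier of 16.0 kcal/mol in electronic energy above the minimum at the reactant end of the path at B3LYP-D3(BJ)/def2-SVP in the gas phase. Right beside it stands a barrier of 14.2 kcal/mol in electronic energy above the minimum at the reactant end of the path at ωB97M-V/def2-TZVP//B3LYP-D3(BJ)/def2-SVP in the gas phase.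

How far have the bond changes come at that saddle point? Judged by how far the bond changes have come at the transition state, 13% on average (under 40% early, over 60% late), the transition state is early; the per cent of the stretch says where it lies on the way, which is another measure. The path has a single stage.

Then we turn back to H9-C2 and B9-H9. At 50% of the stretch of the path in which the bonds change the electronic energy at B3LYP-D3(BJ)/def2-SVP in the gas phase is 3.0 kcal/mol above the minimum at the reactant end of the path, with H9-C2 at 1.26 Å (bond order 0.59), B9-H9 at 1.45 Å (0.31). The point at 50% of that stretch is not the path's end: its energy stands 36.1 kcal/mol above the minimum at the product end of the path. In the calculation the step shows a reaction energy in electronic energy between the minima at the two ends of the path at B3LYP-D3(BJ)/def2-SVP in the gas phase that comes to -33.1 kcal/mol.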